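`CN(C)C(=O)[C:5]1=[CH:7][C@@H:1](C)[O:2][C:9](=O)[CH2:8]1`

A dimethylamide group sits on C5, a methyl group and a hydrogen sit on C1, and two hydrogens sit on C8; C7 carries one hydrogen, and C9 carries a carbonyl oxygen. The reactant, `CN(C)C(=O)[C:5]1=[CH:7][C@@H:1](C)[O:2][C:9](=O)[CH2:8]1`, is a six-membered ring ester. Going round the ring, C5 is double-bonded to C7, C7 is joined to C1, C1 to the ring oxygen O2, O2 to the carbonyl carbon C9, C9 to the methylene carbon C8, and C8 back to C5. C1 is the stereogenic centre of the molecule, and it stands between C7 and the ring oxygen. C8 stands between the carbonyl carbon and the amide-bearing C5, so each end of the ring double bond has one of the two breaking bonds one atom away.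

The whole change is written `CN(C)C(=O)[C:5]1=[CH:7][C@@H:1](C)[O:2][C:9](=O)[CH2:8]1>>CN(C)C(=O)[C:5](/[CH:7]=[CH:1]/C)=[CH2:8].O=[C:9]=[O:2]`. The ring opens at two places in one step: C8-C9 breaks, and C1-O2 breaks. Around the four carbons that stay linked, C8-C5 rises to a double bond, C7-C1 rises to a double bond, and C5-C7 drops to a single bond. In the departing fragment, O2-C9 rises to a double bond.

Two molecules result. C9 leaves with both of its oxygens as carbon dioxide, `O=C=O`. The four carbons C8, C5, C7 and C1 make up the open-chain diene `[CH2:8]=[C:5](/[CH:7]=[CH:1]/C)C(=O)N(C)C`. In it, C8 is a methylene end, and C5 still bears the dimethylamide group. C7 keeps its hydrogen, and C1 keeps its methyl group and its hydrogen. C1 has become a carbon of a double bond, drawn in the (E) form, with the methyl group at the end of the chain.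

This reaction's class has a card, which rests on 53 reactions of our own computing; each is, as drawn, a retro-hetero-Diels-Alder loss of carbon dioxide from a 3,6-dihydro-2-pyranone to a diene, and has a path that joins its two ends; all of them are computed here along the path that forms the new stereogenic double bond in the (E) form, and start from a 3,6-dihydro-2-pyranone with groups at position 6 and on the double bond. At ωB97M-V/def2-TZVP//B3LYP-D3(BJ)/def2-SVP in the gas phase, all energies are electronic; a barrier counts from the minimum at the reactant end of the path. Eight of ten barriers of the card lie between 36.3 kcal/mol and 50.2 kcal/mol; the median is 40.6 kcal/mol. With each member left out in turn, the median of the others misses its barrier by 4.9 kcal/mol on the mean and comes within two kcal/mol for 21% of them. The card's estimate for this reaction, made without it, comes to 40.7 kcal/mol. Computed for this reaction itself, the barrier is 39.7 kcal/mol. Among the card's barriers this one lies inside the span that holds eight of ten. At 1.0 kcal/mol too high, the estimate's miss is smaller than the card's mean error of 4.9 kcal/mol. At the saddle point, for C8-C9 eight of ten of the card's reactions have 1.69 Å to 1.81 Å, the card estimates 1.74 Å, and the calculation gives 1.72 Å; for C1-O2 eight of ten of the card's reactions have 2.20 Å to 2.26 Å, the card estimates 2.23 Å, and the calculation gives 2.26 Å. By how far its bonds have changed, this is a central transition state.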